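How high is the barrier when a ring of this molecule begins to move? The structure is drawn here: `[C:9](=[O:7])([N:4]1[CH2:6][C@@H:2]([CH2:3][CH2:5][CH2:1]1)[CH3:8])Nc1ccc(Cc2ccc(NC(=O)N3CCC[C@@H](C)C3)cc2)cc1`. Benzene rings at both ends of a methylene bridge each carry a urea, and the far nitrogen of each urea closes a piperidine ring bearing a methyl group. In the labelled ring, N4 bears the carbonyl carbon C9 with its oxygen O7, and C2 bears the methyl carbon C8. The atoms C2-C6-N4-C1-C5-C3 make up the moving part. No bond forms or breaks: this is a piperidine ring passing out of its chair. In the chair, C8 on C2 is equatorial. A neural network potential named OrbMol v2 provided both energies and geometries.

The forecaster began at N4, reasoning that its urea carbonyl C9 held the nitrogen nearly flat and conjugated with C9 and O7, which made the ring a slightly flattened chair. The forecaster judged the torsions around N4 already softened, although the partial double bond still preferred to keep C1 and C6 close to the urea plane, and so ring inversion looked a little easier than in a plain saturated carbocycle. The path still had to eclipse the C2-C3 and C3-C5 bonds on the far side of the ring, and those bonds were taken to carry most of the barrier. The methyl C8 began equatorial with no strain to release, and the forecaster thought it could sit roughly pseudo-equatorial in a twist-boat, adding only a small penalty through a gauche contact or a flagpole-like contact in less favourable conformers. The lowest path was expected to pick a twist form that kept C8 outward. The urea oxygen O7 and the amide hydrogen side pressed against the hydrogens on C1 and C6, and twisting seemed likely to ease this slightly and offset part of the methyl penalty. The distant aryl, methylene bridge and second piperidine were treated as spectators, apart from small dispersion changes.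

The potential aims to copy ωB97M-V in def2-TZVPD. A chair stands at the start and a boat-like form at the end. Energies are gas-phase electronic energy, counted from the first minimum. The path out of the chair crosses a saddle point 6.0 kcal/mol above the start. One initial conformer underlies the barrier. The guess of 10.0 kcal/mol for the barrier lay 4.0 kcal/mol too high. The second minimum sits 2.9 kcal/mol above the first. On end minus start the forecaster said 4.6 kcal/mol, which is 1.7 kcal/mol too high. The boat-like form then needs 3.1 kcal/mol for the reverse step. The total of the bond angles around N4 is about 355° in the chair, 360° at the transition state and about 360° in the boat-like form. The total pucker of the ring reads 0.61 Å at the saddle, against 0.55 Å in the chair and 0.75 Å in the boat-like form. The tilt about N4-C9, counted from flat, is about 5° at the transition state. This is the first leg of a ring inversion; the way on to the other chair was not computed.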